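`[H]/[N:3]=[CH:8]\[C:7](C)=[C:2](O)O`

Two hydroxy groups on C2, a methyl group on C7, one hydrogen on C8 and one hydrogen on N3: those are the groups drawn on the reacting atoms of `[H]/[N:3]=[CH:8]\[C:7](C)=[C:2](O)O>>C[C:7]1=[CH:8][NH:3][C:2]1(O)O`. Steps of two public data sets, computed anew, with the same pattern of forming, breaking and order-changing bonds between the same elements make up its class.

The reactant is an open chain of four heavy atoms, N3, C8, C7 and C2, and it carries two double bonds. N3 is doubly bonded to C8, C8 is singly bonded to C7, and C7 is doubly bonded to C2. Read along the chain, the bonds run double, single, double. N3 and C2 are its two ends. N3 carries one hydrogen and nothing else beyond C8. C2 holds both hydroxy groups and carries no hydrogen. C7 carries the methyl group and no hydrogen, and C8 carries its one hydrogen. No atom of the reactant has a formal charge as drawn.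

The step joins the two ends of the chain. C2-N3 forms, a new bond between the nitrogen and the carbon that holds both oxygens. C2-C7 drops to a single bond. C7-C8 rises to a double bond. C8-N3 drops to a single bond. Neither oxygen appears among the bonds that change, the methyl group stays on C7, and no hydrogen changes its atom.

What is new in the product is a four-membered ring of N3, C8, C7 and C2, with its one double bond between C7 and C8. C2 now bears both hydroxy groups on four single bonds, and N3 keeps its hydrogen between two carbons.

Barriers from the minimum at the reactant end of the path, in electronic energy, in the gas phase, on geometries optimised at B3LYP-D3(BJ)/def2-SVP. From B3LYP/def2-SVP to B3LYP-D3(BJ)/def2-SVP this step's barrier goes from 48.3 kcal/mol to 48.3 kcal/mol: by 0.0 kcal/mol. Among the 261 steps of its class computed alike the median move is -0.1 kcal/mol; between -0.7 kcal/mol and +0.4 kcal/mol lie eight of ten: this step lies inside that span. A small median move, -0.1 kcal/mol: what counts on a next step of this class computed alike is the allowance, 0.6 kcal/mol around the barrier at B3LYP/def2-SVP with the median added: it held in eight of ten or more of these steps. On this step itself 48.3 kcal/mol with the median added gives 48.2 kcal/mol, 0.1 kcal/mol from the 48.3 kcal/mol at B3LYP-D3(BJ)/def2-SVP: within that allowance; with nothing added the two barriers lie 0.0 kcal/mol apart; this step is itself among the 261 steps counted.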